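The step `COc1ccc([N:6]=[N+:2]=[N-:5])cc1.CS[C:1]#[CH:4]>>COc1ccc(-[n:6]2[n:2][n:5][cH:4][c:1]2SC)cc1` asks for two new bonds, N6-C1 and N5-C4. None breaks as drawn; N6-N2, N2-N5 and C1-C4 remain as links of the product ring. Read from the structures, N6 brings the aryl ring with its methoxy group, C1 brings the methylthio group, C4 keeps its hydrogen, and N5 is the other end of the azide chain. The new ring has five atoms: N6, N2, N5, C4 and C1. As drawn, from left to right, this step is a 1,3-dipolar cycloaddition of an azide to an alkyne.

The saddle point and the minima on both sides were optimised at B3LYP-D3(BJ)/def2-SVP, and at the saddle point the reacting atoms form a ring of five atoms. Every other level named below is a single point on those geometries. Two questions are open. How high is the barrier at the geometry's own level, and what is the reaction energy there? And what number does each other level put on this one saddle point?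

Unless something else is named, barriers are counted from the separated molecules and given in electronic energy, in the gas phase, at B3LYP-D3(BJ)/def2-SVP. On that footing the calculation arrives at a 12.5 kcal/mol barrier at B3LYP-D3(BJ)/def2-SVP in the gas phase, in electronic energy, above the separated molecules. The reaction itself comes out with a reaction energy of -70.7 kcal/mol at B3LYP-D3(BJ)/def2-SVP in the gas phase, in electronic energy, between the separate, relaxed molecules of the two sides.

A different functional on the same basis set is the next thing to examine. The single point there yields a 12.4 kcal/mol barrier at PBE0-D3(BJ)/def2-SVP//B3LYP-D3(BJ)/def2-SVP in the gas phase, in electronic energy, above the separated molecules, and the reaction stands at a reaction energy of -79.5 kcal/mol at PBE0-D3(BJ)/def2-SVP//B3LYP-D3(BJ)/def2-SVP in the gas phase, in electronic energy, between the separate, relaxed molecules of the two sides. How does that barrier stand against the geometry's own level? From B3LYP-D3(BJ)/def2-SVP to PBE0-D3(BJ)/def2-SVP//B3LYP-D3(BJ)/def2-SVP the barrier, counted from the separated molecules, moves by 0.1 kcal/mol: the two values count as about the same; both barriers are in electronic energy in the gas phase.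

Three further levels share one functional and differ in basis set, and they can be taken in turn, beginning with the basis set already in use. Here the saddle point comes out with a 17.6 kcal/mol barrier at ωB97X-D/def2-SVP//B3LYP-D3(BJ)/def2-SVP in the gas phase, in electronic energy, above the separated molecules, beside a reaction energy of -76.7 kcal/mol at ωB97X-D/def2-SVP//B3LYP-D3(BJ)/def2-SVP in the gas phase, in electronic energy, between the separate, relaxed molecules of the two sides. From B3LYP-D3(BJ)/def2-SVP to ωB97X-D/def2-SVP//B3LYP-D3(BJ)/def2-SVP the barrier, counted from the separated molecules, rises by 5.1 kcal/mol; both barriers are in electronic energy in the gas phase.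

The next basis set in the series brings a 21.2 kcal/mol barrier at ωB97X-D/def2-TZVP//B3LYP-D3(BJ)/def2-SVP in the gas phase, in electronic energy, above the separated molecules, and for the reaction a reaction energy of -69.2 kcal/mol at ωB97X-D/def2-TZVP//B3LYP-D3(BJ)/def2-SVP in the gas phase, in electronic energy, between the separate, relaxed molecules of the two sides. From B3LYP-D3(BJ)/def2-SVP to ωB97X-D/def2-TZVP//B3LYP-D3(BJ)/def2-SVP the barrier, counted from the separated molecules, rises by 8.7 kcal/mol; both barriers are in electronic energy in the gas phase.

The remaining basis set completes the series, with a 19.1 kcal/mol barrier at ωB97X-D/6-311+G(d,p)//B3LYP-D3(BJ)/def2-SVP in the gas phase, in electronic energy, above the separated molecules and a reaction energy of -71.9 kcal/mol at ωB97X-D/6-311+G(d,p)//B3LYP-D3(BJ)/def2-SVP in the gas phase, in electronic energy, between the separate, relaxed molecules of the two sides. From B3LYP-D3(BJ)/def2-SVP to ωB97X-D/6-311+G(d,p)//B3LYP-D3(BJ)/def2-SVP the barrier, counted from the separated molecules, rises by 6.6 kcal/mol; both barriers are in electronic energy in the gas phase.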